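`CS[C:8](=[S:3])[O:5][c:6]1ccccc1[N+](=O)[O-]>>CS[C:8]([S:3][c:6]1ccccc1[N+](=O)[O-])=[O:5]`

`COc1cccc[c:6]1[O:5][C:8](SC)=[S:3]>>COc1cccc[c:6]1[S:3][C:8](SC)=[O:5]`

As drawn, from left to right, either reaction is a 1,3 shift of an aryl group from oxygen to sulfur in O-aryl thiono compounds.

In both reactions the atoms around the reacting centre are the same: the carbon C8 carries a methylthio group, a double bond to S3 and a single bond to O5, and O5 links C8 to C6, a carbon of a six-membered benzene ring. In both, C6-S3 forms and C6-O5 breaks, so the ring ends up bound to sulfur through the same ring carbon. In the same step O5-C8 rises to a double bond and C8-S3 drops to a single bond. The methylthio group stays on C8, and its bonds take no part in the change as drawn. The one group that differs sits on the ring: the nitro member has a nitro group there and the methoxy member a methoxy group. In each, this group stands on the ring carbon next to C6, an atom that itself neither gains nor loses a bond. The other four ring carbons bear hydrogen. The product of the nitro member is `CS[C:8](=[O:5])[S:3][c:6]1ccccc1[N+](=O)[O-]`, that of the methoxy member `COc1cccc[c:6]1[S:3][C:8](=[O:5])SC`: in each, C8 is a carbonyl carbon, double-bonded to O5 and single-bonded to S3 and to the methylthio sulfur, and S3 links C8 to C6.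

The numbers compared are electronic energies in the gas phase; at 1.0 kcal/mol or less a gap counts as too close to call; one set of geometries, from B3LYP-D3(BJ)/def2-SVP, serves both levels; either member's barrier starts from the reactant at its lowest located minimum.

At B3LYP/def2-SVP, the nitro member has a barrier of 35.7 kcal/mol and the methoxy member one of 41.5 kcal/mol: the two lie 5.8 kcal/mol apart, and the nitro member has the lower barrier.

For the nitro member the barrier at B3LYP-D3(BJ)/def2-SVP is 36.2 kcal/mol, for the methoxy member it is 41.5 kcal/mol: the two lie 5.3 kcal/mol apart, and the nitro member has the lower barrier.

Set against B3LYP/def2-SVP, B3LYP-D3(BJ)/def2-SVP moves the nitro member's barrier by +0.5 kcal/mol and the methoxy member's by 0.0 kcal/mol; the methoxy member's barrier less the nitro member's makes a gap of +5.8 kcal/mol before the change and of +5.3 kcal/mol after, a move of 0.5 kcal/mol.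

Among 43 counted pairs that 48 reactions of the class form, 0.3 kcal/mol is the median size of a barrier's move and 0.1 kcal/mol that of a gap's; eight of ten gaps move by 0.6 kcal/mol or less; 15 of the pairs have a gap that is called at B3LYP/def2-SVP: at B3LYP-D3(BJ)/def2-SVP the order is kept in 13 of these, turned round in none and too close to call in 2; the count takes in this pair too.

For a further pair of this class, the gap at B3LYP/def2-SVP carries over to B3LYP-D3(BJ)/def2-SVP as it is, within 0.6 kcal/mol in eight cases of ten; the barriers themselves move at least twice as far: 0.3 kcal/mol in the median against 0.1 kcal/mol; these numbers are on the change of level alone, not on how true either level is.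

This pair's gap moves by 0.5 kcal/mol, within the allowance of 0.6 kcal/mol; the order of the two holds, with the nitro member the lower at B3LYP/def2-SVP as at B3LYP-D3(BJ)/def2-SVP.

How often such an estimate holds was counted on some computed cases of the class; for further cases it may hold less often.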